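The reaction is `C=[C:1]1C[C:5]1(C#N)[OH:3].[NH:2]=[CH2:7]>>C=[C:1](C[C:5](C#N)=[O:3])[CH2:7][NH2:2]`. In `C=[C:1]1C[C:5]1(C#N)[OH:3]` the atoms C1 and C5 are neighbours in a three-membered ring. C1 carries an exocyclic methylene group. C5 carries a cyano group and the hydroxyl oxygen O3, which holds H3. The third ring atom is an unlabelled methylene carbon that stays bonded to both C1 and C5 throughout. The partner `[NH:2]=[CH2:7]` is the simplest imine, with nitrogen N2 doubly bonded to the methylene carbon C7. In the product `C=[C:1](C[C:5](C#N)=[O:3])[CH2:7][NH2:2]` the small ring is gone. C5 has become a carbonyl carbon that still bears the cyano group, and C1 holds an aminomethyl arm built from C7 and N2.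

Comparison of the two sides gives the list of changes. C7-C1 forms and N2-H3 forms. C5-C1 breaks, which opens the ring, and O3-H3 breaks. C5-O3 rises to a double bond, and C7-N2 drops to a single bond. The six reacting atoms C1, C5, O3, H3, N2 and C7 close a ring of six atoms in the transition state, so every change is passed on to its neighbour around this cycle.

Three questions are open. Does the hydrogen move between the heteroatoms at the same place on the path as the carbon skeleton is rebuilt, or at another? Where on the path does the transition state lie? How high is the barrier?

Two conventions are needed for the walk along the path: the bond orders are of Wiberg's kind, in the IAO basis and the charges are IAO charges. Further, barriers are counted from the complex of the two partners; unless something else is named they are given in electronic energy, in the gas phase, at B3LYP-D3(BJ)/def2-SVP.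

The walk starts on the reactant side, where the thing to look at is the position of H3 between O3 and N2, set against the distance from C7 to C1 and the state of the ring bond. The calculation gives that at 24% of the stretch of the path in which the bonds change the electronic energy at B3LYP-D3(BJ)/def2-SVP in the gas phase is 27.5 kcal/mol above the complex of the two partners, with C7-C1 at 2.34 Å (bond order 0.16), N2-H3 at 1.32 Å (0.37), C5-C1 at 1.63 Å (0.80), O3-H3 at 1.12 Å (0.51).

The next thing to locate is the top of the profile. According to the calculation, the transition state lies at 33% of the stretch of the path in which the bonds change. The height found there is a 31.8 kcal/mol barrier in electronic energy above the complex of the two partners at B3LYP-D3(BJ)/def2-SVP in the gas phase. A second treatment on the same geometries gives a 38.6 kcal/mol barrier in electronic energy above the complex of the two partners at ωB97M-V/def2-TZVP//B3LYP-D3(BJ)/def2-SVP in the gas phase.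

The question of sequence concerns the hydrogen transfer and the carbon skeleton. For the new bonds the calculation finds that along the path N2-H3 changes before C7-C1. For the bonds that are given up, along the path C5-C1 lags behind O3-H3.

What remains is the product end, where the points of interest are the length of the new carbon-carbon bond, the separation of the former ring neighbours, and the energy. The calculation gives that at 100% of the stretch of the path in which the bonds change the electronic energy at B3LYP-D3(BJ)/def2-SVP in the gas phase is -23.1 kcal/mol above the complex of the two partners, with C7-C1 at 1.62 Å (bond order 0.94), N2-H3 at 1.01 Å (0.89), C5-C1 at 2.18 Å (0.07), O3-H3 at 1.90 Å (0.03).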